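Start with what sits on the reacting atoms in this reaction: `CCCC[c:8]1[n:4][n:9][n:7](C)[n:6]1>>CCCC[C:8]#[N+:6][N-:7]C.[N:4]#[N:9]`. What do you see on the ring? A butyl chain stands on C8, the one carbon atom of the ring, and a methyl group stands on N7. N4, N9 and N6 carry no group at all. The step drawn here, read from left to right, is a loss of dinitrogen from a 2,5-disubstituted tetrazole to a nitrile imine.

Now go round the reactant `CCCC[c:8]1[n:4][n:9][n:7](C)[n:6]1` atom by atom with me. The ring has five members, one carbon and four nitrogens. From C8 you walk to N4, from N4 to N9, from N9 to N7, from N7 to N6, and from N6 back to C8. So C8 has two ring neighbours, N4 and N6, and both are bare nitrogens. N7 has N9 and N6 as its ring neighbours, and the methyl group as its third partner. Where does that leave N6? It stands between the two atoms that bear groups, bonded to C8 on one side and to N7 on the other.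

Which bonds go? C8-N4 breaks. N7-N9 breaks. N4 and N9 are bonded to each other, and these two cuts lie on either side of that pair. Make both cuts, and what comes away? The pair N4 and N9 leaves the ring as `[N:4]#[N:9]`. The bond N9-N4 stands on both sides of the arrow, and on the right it is drawn as a triple bond.

And what remains of the ring? Its other three atoms stay in one open chain, `CCCC[C:8]#[N+:6][N-:7]C`. Read that chain from the butyl end: the butyl chain, C8, N6, N7, the methyl group. C8-N6 is drawn there as a triple bond, N6 carries a formal plus charge, and N7 carries a formal minus charge. The butyl chain is still on C8, and the methyl group is still on N7. How many bonds form between atoms that were apart? None. One molecule stands on the left of the arrow, and two stand on the right.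

Counted from the minimum at the reactant end of the path, the energies are electronic, at B3LYP-D3(BJ)/def2-SVP in the gas phase; how far a bond has come is measured by the share made of its change in Wiberg bond order from end to end of the path. 43.9 kcal/mol up to the saddle point, +24.2 kcal/mol from end to end of the path. The saddle point in numbers: C8-N4 1.81 Å (bond order 0.52) and N7-N9 2.13 Å (bond order 0.35). There the two breaking bonds have come 68% of their way on the mean; in its class, 74 steps computed alike, the median is 68% and eight of ten lie between 67% and 71%: this step lies at that median. Up to a reaction energy of +20.4 kcal/mol, their median, these steps make up the less uphill half, with saddle points at a median of 68%; the other half at 69%: within a point of each other: in this class the two halves do not part; this step is of the more uphill half. Beside two other classes computed alike, from the most downhill on, each with its median reaction energy and the median of how far the bonds have come at its saddle points: 46 steps of the kind a 1,3-dipolar cycloaddition of a nitrile ylide to an alkyne: -91.5 kcal/mol, 16%; 142 steps of the kind a loss of carbon dioxide from a beta-lactone ([2+2] cycloreversion to an alkene): -14.7 kcal/mol, 59%; this step's own class, 74 steps: +20.4 kcal/mol, 68%. In this step's class the bonds have come within 3 points of the class's median in eight of ten or more of the steps: so much to allow for on a next step of the class.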